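Question: trace the step `c1ccc(N2CC[C:2](=[O+:3][O-:6])[CH2:7]C2)cc1>>c1ccc(N2CC[C:2]([O:3][OH:6])=[CH:7]C2)cc1` along its path, from the structures through the transition state to the reaction energy.

The answer starts at the reactant end of the path, with `[O-:6][O+:3]=[C:2]1CCN(c2ccccc2)C[CH2:7]1`. Its six-membered ring contains a nitrogen that bears a phenyl group, and C2 stands opposite that nitrogen in the ring. C2 is double-bonded to O3, outside the ring. O3 carries a positive formal charge and is bonded to O6, which carries a negative formal charge. On one side of C2 lies C7, a ring carbon that bears H7 and one other hydrogen; on the other side lies a methylene carbon. That methylene carbon leads through a second methylene carbon to the nitrogen, and C7 leads through a single methylene carbon to the nitrogen. The atoms between H7 and O6 are C7, C2 and O3, in that sequence.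

As drawn, from left to right, this step is a 1,4-shift of a hydrogen from the syn alkyl group of a carbonyl oxide to its end oxygen.

The product side, `[OH:6][O:3][C:2]1=[CH:7]CN(c2ccccc2)CC1`, shows what must happen. H7-O6 forms and H7-C7 breaks. C7-C2 rises to a double bond and C2-O3 drops to a single bond. On this side O3 is bonded to C2 and to O6 by single bonds, O6 bears the former H7, and C7 keeps its other hydrogen. The drawn product carries no formal charges. The nitrogen and its phenyl group are drawn alike on both sides.

For the energies along the path, the level is B3LYP-D3(BJ)/def2-SVP in the gas phase, the energies are given in electronic energy and a barrier is counted from the minimum at the reactant end of the path, unless something else is named. For the bonds, the charges are IAO charges and the bond orders are of Wiberg's kind, in the IAO basis. The path runs in one stage.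

The bonds to watch are those at H7, H7-C7 and H7-O6: 5% into the stretch of the path in which the bonds change, the electronic energy at B3LYP-D3(BJ)/def2-SVP in the gas phase stands at 5.5 kcal/mol above the minimum at the reactant end of the path; H7-O6 is 1.87 Å long (bond order 0.07), H7-C7 is 1.12 Å long (0.84).

Where does the transition state lie? The transition state comes at 35% of the stretch of the path in which the bonds change. How high does it stand? The calculation finds a barrier of 16.1 kcal/mol at B3LYP-D3(BJ)/def2-SVP in the gas phase, in electronic energy, above the minimum at the reactant end of the path. Beside it stands a barrier of 15.3 kcal/mol at ωB97M-V/def2-TZVP//B3LYP-D3(BJ)/def2-SVP in the gas phase, in electronic energy, above the minimum at the reactant end of the path. And by the bond orders, is this transition state early, central or late? Early or late is judged here by the bond orders: on average the two forming and breaking bonds have come 43% of their way at the transition state (early under 40%, late over 60%), which makes it central; the place on the way, in per cent of the stretch, is a second measure.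

Look again at H7-O6 and H7-C7: 51% into the stretch of the path in which the bonds change, the electronic energy at B3LYP-D3(BJ)/def2-SVP in the gas phase stands at 7.9 kcal/mol above the minimum at the reactant end of the path; H7-O6 is 1.09 Å long (bond order 0.64), H7-C7 is 1.58 Å long (0.21).

From the point at 51% of that stretch the energy has 25.0 kcal/mol yet to fall to the minimum at the product end of the path. The step as a whole comes out with a -17.1 kcal/mol reaction energy at B3LYP-D3(BJ)/def2-SVP in the gas phase, in electronic energy, between the minima at the two ends of the path.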